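`COC(OC)[C:7]1=[C:2](F)[C:10](=[O:8])[C:6](=[O:5])[O:9]1`

How does the group on C7 change the way this ring lets go of carbon monoxide?

Start with the drawing, before any energy. Here is the dimethoxymethyl member as a reaction: `COC(OC)[C:7]1=[C:2](F)[C:10](=[O:8])[C:6](=[O:5])[O:9]1>>COC(OC)[C:7]([C:2](F)=[C:10]=[O:8])=[O:9].[C-:6]#[O+:5]`. Its partner in the pair is `[O:5]=[C:6]1[O:9][C:7](c2ccc(F)cc2)=[C:2](F)[C:10]1=[O:8]`. Both rings have five atoms: C7, C2, C10, C6 and O9. C2 carries a fluorine in both, and C10 and C6 each carry a carbonyl oxygen. The one thing that differs is the group on C7. C7 loses no bond in the reaction, but it is bonded to O9, and O9-C6 is one of the two bonds that break. The varied group thus stands on an atom next to a breaking bond. The other breaking bond is C6-C10, and C6 leaves with O5 as carbon monoxide, in which C6-O5 rises to a triple bond. In the open chain that stays behind, O9-C7 rises to a double bond, C2-C7 drops to a single bond and C10-C2 rises to a double bond, which gives a ketone at C7 beside a ketene.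

The forecaster pictured electron density shifting through C7 during this reorganisation. It reasoned that the 4-fluorophenyl group could delocalise charge in either direction and would help the forming ketone. It judged that the dimethoxymethyl group would withdraw density and could not cushion the demand at C7. It expected conjugation of the aryl group with the ring double bond to cut into that benefit. The forecaster expected the 4-fluorophenyl member to have the lower barrier, and it guessed a definite gap.

Unless the sentence names something else, read every energy as electronic energy at ωB97M-V/def2-TZVP on geometries from B3LYP-D3(BJ)/def2-SVP in the gas phase and every barrier as measured from the reactant at its lowest located minimum. On the order of the two barriers, the blind forecast that the 4-fluorophenyl member would have the lower barrier does not hold: the barrier in electronic energy above the reactant at its lowest located minimum at ωB97M-V/def2-TZVP//B3LYP-D3(BJ)/def2-SVP in the gas phase for the 4-fluorophenyl member, 33.2 kcal/mol, is higher than that for the dimethoxymethyl member, 30.2 kcal/mol. The blind forecast of 2.0 kcal/mol for the gap by which the 4-fluorophenyl member would lie below the other, both barriers taken in electronic energy above the reactant at its lowest located minimum at ωB97M-V/def2-TZVP//B3LYP-D3(BJ)/def2-SVP in the gas phase, came out 5.0 kcal/mol too large. In the calculation, the barrier in electronic energy above the reactant at its lowest located minimum at ωB97M-V/def2-TZVP//B3LYP-D3(BJ)/def2-SVP in the gas phase of the dimethoxymethyl member lies 3.0 kcal/mol below that of the 4-fluorophenyl member.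

Now look inside each transition state, bond by bond. The bond orders are of Wiberg's kind, in the IAO basis, at B3LYP-D3(BJ)/def2-SVP. O9 is bonded to C7, the atom that carries the varied group. The bond to ask about next is O9-C6. The two members are about the same in the share of its change in bond order that O9-C6 has made and the synchronicity, all at the transition state. Within the dimethoxymethyl member, O9-C6 is further along than C6-C10 at the transition state of the dimethoxymethyl member. Move round the ring from C7 through C2 and C10 and you reach the other breaking bond, C6-C10. Here the share of its change in bond order that C6-C10 has made at the transition state of the dimethoxymethyl member, 65%, is smaller than that at the transition state of the 4-fluorophenyl member, 73%. Taking the pair, the mean share of their change in bond order that the two breaking bonds have made at the transition state of the dimethoxymethyl member, 73%, is smaller than that at the transition state of the 4-fluorophenyl member, 79%. On the position of the saddle point along the path, the transition state is late in both members.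

The step ends at two separate molecules, the open-chain ketene and carbon monoxide. At that end, the reaction energy in electronic energy between the separate, relaxed molecules of the two sides at ωB97M-V/def2-TZVP//B3LYP-D3(BJ)/def2-SVP in the gas phase for the dimethoxymethyl member, 17.6 kcal/mol, is lower than that for the 4-fluorophenyl member, 23.2 kcal/mol. Finally, the barrier in electronic energy above the reactant at its lowest located minimum at B3LYP-D3(BJ)/def2-SVP in the gas phase for the dimethoxymethyl member, 30.2 kcal/mol, is lower than that for the 4-fluorophenyl member, 35.9 kcal/mol.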